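What happens to the atoms of this open chain when it closes, and which bonds are new on the product side?

Read the groups at the reacting atoms straight from the drawing: `N#C[C:9](=[CH2:2])[CH-:6][N+:3]#[C:8]C(F)F>>N#C[C:9]1=[CH:6][N:3]=[C:8](C(F)F)[CH2:2]1`. As drawn, from left to right, this step is a 1,5-electrocyclisation of a C-vinyl nitrile ylide.

On the left, C8 carries the difluoromethyl group and stands at one end of a triple bond to N3, which bears a formal plus charge. N3 is also bonded to C6, a carbon with one hydrogen and a formal minus charge. C6 is joined to C9, and C9 carries the cyano group and a double bond to C2, the methylene end of the chain. On the right stands a neutral five-membered ring made of C9, C6, N3, C8 and C2. The new bond is C8-C2, which joins the carbon bearing the difluoromethyl group to the methylene end and closes the ring. No bond breaks outright. C8-N3 drops to a double bond. C9-C2 drops to a single bond. C6-C9 rises to a double bond. The formal charges on N3 and C6 are gone on the product side, and C2 is now a ring methylene between C8 and C9.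

The energies are electronic, in the gas phase; reaction energies are differences between the reactant and the product, each at its lowest located minimum; the two levels differ in how the energy is computed, not in the structures: the geometries are those of B3LYP-D3(BJ)/def2-SVP. The reaction energy of this step is -50.0 kcal/mol at M06-2X/def2-TZVP, -53.5 kcal/mol at ωB97M-V/def2-TZVP; that is a shift of -3.5 kcal/mol. Over 145 counted steps of this class, the shift has a median of -3.9 kcal/mol, eight of ten from -4.3 kcal/mol to -3.1 kcal/mol; among those counted, this step lies inside that span. For a further step in this class, take 3.9 kcal/mol off its reaction energy at M06-2X/def2-TZVP to estimate the one at ωB97M-V/def2-TZVP, allowing 0.8 kcal/mol, as far as that span reaches from the median; what the margin covers is the shift's spread among the counted steps, not the error of either level. On this step: -50.0 kcal/mol less 3.9 kcal/mol gives -53.9 kcal/mol, against -53.5 kcal/mol at ωB97M-V/def2-TZVP, a gap of 0.4 kcal/mol, inside the margin; if the 3.9 kcal/mol is left out, the gap comes to 3.5 kcal/mol.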